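`COc1ccccc1[C:5]([C:2](C)=[CH2:9])=[N+:7]=[N-:1]`

C5 is the carbon at the centre of the reactant: it carries an aryl ring with a methoxy group on the ring carbon next to the point of attachment, it carries the diazo group, and it is bonded to C2. C2 bears a methyl group and is double-bonded to C9, a methylene end. In the diazo group, N7 is the inner nitrogen with a formal positive charge, and N1 is the terminal nitrogen with a formal negative charge. C9, C2, C5, N7 and N1 thus form an open chain of five atoms, with C9 and N1 at its two ends. The labelled step is `COc1ccccc1[C:5]([C:2](C)=[CH2:9])=[N+:7]=[N-:1]>>COc1ccccc1[C:5]1=[C:2](C)[CH2:9][N:1]=[N:7]1`. The step drawn here, read from left to right, is a 1,5-electrocyclisation of a vinyldiazo compound to a 3H-pyrazole.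

The aryl ring and the methyl group stay on C5 and C2 on both sides of the arrow, and C9 keeps its two hydrogens. The product carries no formal charges. Its new ring has five members, two of them adjacent nitrogens. C9-N1 forms and closes this ring. As drawn, C2-C5 rises to a double bond, and C9-C2 and C5-N7 each drop to a single bond. For what comes next, bond orders are Wiberg bond orders in the IAO basis. Along the path the bonds change in one stage. Energies enter here: unless something else is named, an energy here is an electronic energy at B3LYP-D3(BJ)/def2-SVP in the gas phase, and a barrier is counted from the minimum at the reactant end of the path.

Where does the transition state lie? The transition state is reached at 43% of the stretch of the path in which the bonds change. The bond to read at this point is C9-N1, the bond drawn as new. The point at 43% of the stretch of the path in which the bonds change has an electronic energy at B3LYP-D3(BJ)/def2-SVP in the gas phase of 22.9 kcal/mol above the minimum at the reactant end of the path, with 2.20 Å for C9-N1 (bond order 0.43). How high is the barrier of the step? The calculation finds a barrier of 22.9 kcal/mol at B3LYP-D3(BJ)/def2-SVP in the gas phase, in electronic energy, above the minimum at the reactant end of the path. Beside it stands a barrier of 23.9 kcal/mol at ωB97M-V/def2-TZVP//B3LYP-D3(BJ)/def2-SVP in the gas phase, in electronic energy, above the minimum at the reactant end of the path. How far has the bond change come at the transition state? Judged by how far the bond change has come at the transition state, 39% (under 40% early, over 60% late), the transition state is early; the per cent of the stretch says where it lies on the way, which is another measure. At which place in the stretch does C9-N1 reach the midpoint of its change? C9-N1 is half changed at 51% of the stretch of the path in which the bonds change. The next point to read concerns C9-N1 and its two atoms, the methylene carbon C9 and the terminal nitrogen N1. The point at 75% of the stretch of the path in which the bonds change has an electronic energy at B3LYP-D3(BJ)/def2-SVP in the gas phase of 11.6 kcal/mol above the minimum at the reactant end of the path, with 1.85 Å for C9-N1 (bond order 0.80). At 75% of that stretch the path is not yet at its end: the energy there lies 20.7 kcal/mol above the minimum at the product end of the path. The step has a reaction energy of -9.1 kcal/mol at B3LYP-D3(BJ)/def2-SVP in the gas phase, in electronic energy, between the minima at the two ends of the path.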